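`O=[N+:2]([O-])[C@@H:1](c1cccnc1)[C:3](=[O:7])[O-:4]`

Start with C1, and see what it carries. It bears a hydrogen, a pyridine ring, the nitro group through N2, and C3, the carbon of the carboxylate. C3 has two oxygens, O7 drawn double and O4 drawn with the negative charge. Here is the step as drawn: `O=[N+:2]([O-])[C@@H:1](c1cccnc1)[C:3](=[O:7])[O-:4]>>[O:7]=[C:3]=[O:4].[O-][N+:2]([O-])=[CH:1]c1cccnc1`.

As drawn, from left to right, this step is a loss of carbon dioxide from a nitroacetate anion.

What has to happen? One bond breaks, C3-C1. Look at the right-hand side and you see that O4-C3 rises to a double bond. C1-N2 rises to a double bond too, the double bond from N2 to oxygen drops to a single bond, and the ring and the hydrogen stay on C1.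

What would you expect from these structures alone? The forecaster reasoned that the electron pair of C3-C1 would flow into the nitro group and spread over its two oxygens. It expected that acceptance of charge to keep the barrier down. It reasoned that a carbon-carbon sigma bond still had to be broken, and that the polar solvent should favour the localized carboxylate. For the overall energy, the forecaster argued that the double bonds of carbon dioxide and the delocalized product anion should supply the driving force. It reasoned that the basicity of the product anion should offset part of that. It expected the step to end downhill in electronic energy.

So how high is the saddle point? Here the level is ωB97M-V/def2-TZVP//B3LYP-D3(BJ)/ma-def2-SVP (with p functions on hydrogen) in a conductor-like polarizable continuum model of water, energies are told in electronic energy and a barrier is measured from the reactant at its lowest located minimum, save where something else is named; the geometries were optimised in that medium too. The calculation finds a 15.6 kcal/mol barrier in electronic energy above the reactant at its lowest located minimum at ωB97M-V/def2-TZVP//B3LYP-D3(BJ)/ma-def2-SVP (with p functions on hydrogen) in a conductor-like polarizable continuum model of water. The blind forecast of 22.0 kcal/mol for the barrier in electronic energy above the reactant at its lowest located minimum at ωB97M-V/def2-TZVP//B3LYP-D3(BJ)/ma-def2-SVP (with p functions on hydrogen) in a conductor-like polarizable continuum model of water proved 6.4 kcal/mol too high.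

Now ask which energy you mean, for the saddle point stays the same while the bookkeeping changes. Zero-point energy brings you to a 13.9 kcal/mol barrier in electronic energy with zero-point energy above the reactant at its lowest located minimum at ωB97M-V/def2-TZVP//B3LYP-D3(BJ)/ma-def2-SVP (with p functions on hydrogen) in a conductor-like polarizable continuum model of water. Enthalpy comes next, with a 14.0 kcal/mol barrier in enthalpy above the reactant at its lowest located minimum at ωB97M-V/def2-TZVP//B3LYP-D3(BJ)/ma-def2-SVP (with p functions on hydrogen) in a conductor-like polarizable continuum model of water. And the free energy of activation? It is the height that enters a rate constant, with thermal motion counted in. The harmonic treatment gives a 13.4 kcal/mol barrier in free energy (harmonic, 1 atm) above the reactant at its lowest located minimum at ωB97M-V/def2-TZVP//B3LYP-D3(BJ)/ma-def2-SVP (with p functions on hydrogen) in a conductor-like polarizable continuum model of water. Switch the standard state and you have a 13.4 kcal/mol barrier in free energy (harmonic, 1 M) above the reactant at its lowest located minimum at ωB97M-V/def2-TZVP//B3LYP-D3(BJ)/ma-def2-SVP (with p functions on hydrogen) in a conductor-like polarizable continuum model of water. Treat the low modes after Grimme and you arrive at a 13.6 kcal/mol barrier in free energy (low modes after Grimme, 1 atm) above the reactant at its lowest located minimum at ωB97M-V/def2-TZVP//B3LYP-D3(BJ)/ma-def2-SVP (with p functions on hydrogen) in a conductor-like polarizable continuum model of water. Switch the standard state once more for a 13.6 kcal/mol barrier in free energy (low modes after Grimme, 1 M) above the reactant at its lowest located minimum at ωB97M-V/def2-TZVP//B3LYP-D3(BJ)/ma-def2-SVP (with p functions on hydrogen) in a conductor-like polarizable continuum model of water.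

What happens if you keep the structures and change the method? On the geometries optimised at B3LYP-D3(BJ)/ma-def2-SVP (with p functions on hydrogen), the saddle point's and those of the minima on both sides, the barrier in electronic energy above the reactant at its lowest located minimum in a conductor-like polarizable continuum model of water comes to 10.8 kcal/mol at B3LYP-D3(BJ)/ma-def2-SVP (with p functions on hydrogen), 11.4 kcal/mol at PBE0-D3(BJ)/def2-TZVP, 14.1 kcal/mol at ωB97X-D/def2-TZVP and 15.6 kcal/mol at ωB97M-V/def2-TZVP.

And the medium? Going from the gas phase to a conductor-like polarizable continuum model of water at B3LYP-D3(BJ)/ma-def2-SVP (with p functions on hydrogen), both on the geometries optimised in a conductor-like polarizable continuum model of water, in electronic energy, raises the barrier, counted from the reactant at its lowest located minimum, by 9.1 kcal/mol. Take a second medium: going from the gas phase to a conductor-like polarizable continuum model of acetonitrile at B3LYP-D3(BJ)/ma-def2-SVP (with p functions on hydrogen), both on the geometries optimised in a conductor-like polarizable continuum model of water, in electronic energy, raises the barrier, counted from the reactant at its lowest located minimum, by 8.9 kcal/mol. Take a third: going from the gas phase to a conductor-like polarizable continuum model of dichloromethane at B3LYP-D3(BJ)/ma-def2-SVP (with p functions on hydrogen), both on the geometries optimised in a conductor-like polarizable continuum model of water, in electronic energy, raises the barrier, counted from the reactant at its lowest located minimum, by 8.0 kcal/mol.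

Where does the step lead? The path ends with a reaction energy of 5.8 kcal/mol in electronic energy between the minima at the two ends of the path at ωB97M-V/def2-TZVP//B3LYP-D3(BJ)/ma-def2-SVP (with p functions on hydrogen) in a conductor-like polarizable continuum model of water. The geometry's own method gives a reaction energy of 2.5 kcal/mol in electronic energy between the minima at the two ends of the path at B3LYP-D3(BJ)/ma-def2-SVP (with p functions on hydrogen) in a conductor-like polarizable continuum model of water. The separated products show a reaction energy of 8.9 kcal/mol in electronic energy between the separate, relaxed molecules of the two sides at ωB97M-V/def2-TZVP//B3LYP-D3(BJ)/ma-def2-SVP (with p functions on hydrogen) in a conductor-like polarizable continuum model of water. The blind forecast of -6.0 kcal/mol for the reaction energy in electronic energy between the separate, relaxed molecules of the two sides at ωB97M-V/def2-TZVP//B3LYP-D3(BJ)/ma-def2-SVP (with p functions on hydrogen) in a conductor-like polarizable continuum model of water proved 14.9 kcal/mol too low.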